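The forecaster looked at `Brc1ccc[n:3]c1.C[C:8](=[O:2])[O:7][OH:9]>>Brc1ccc[n+:3]([O-:9])c1.C[C:8]([OH:2])=[O:7]` and thought that the lone pair on N3 would attack the outer peroxide oxygen O9. As drawn, from left to right, this step is an oxidation of a pyridine at nitrogen to its N-oxide by a peracid. Partner A is `Brc1ccc[n:3]c1`, which bears N3, and partner B is `C[C:8](=[O:2])[O:7][OH:9]`, which bears O2, H9, O7, C8 and O9.

A synthetic chemist can read the changes straight off the drawing. Two bonds form and two break: N3-O9 and H9-O2 form, while O9-H9 and O9-O7 break. In the acid that leaves, C8-O2 drops to a single bond and O7-C8 rises to a double bond. The ring keeps its six atoms and its bromine, and the methyl group stays on C8.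

The forecaster pictured all of this happening in one motion. It reasoned that the acetyl group on C8 would make O9 electrophilic. It reasoned that O2 would serve as the internal base for H9, so no outside proton relay should be needed. The forecaster argued that these two features should keep the barrier down. The forecaster thought that the bromine, meta to the nitrogen, would make N3 a poorer nucleophile than the nitrogen of the parent ring. It expected the barrier to sit somewhat above that of the parent ring, yet the step should stay accessible.

For the geometry, the forecaster pictured the nitrogen coming in along the axis of the breaking peroxide bond. It expected N3-O9 to be long at the transition state, and it expected O9-O7 to be stretched well beyond its normal length. It expected the hydrogen transfer to lag, with H9 still closer to O9 and only a long contact to O2. The forecaster reasoned that the peroxide bond would be substantially broken while the new bonds would be only partly made. The forecaster concluded that the transition state would be central.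

Now for the calculation, starting with the frontier orbitals of the two molecules: the gap from the HOMO of partner A to the LUMO of partner B at B3LYP-D3(BJ)/def2-SVP, 6.7 eV, and the gap from the HOMO of partner B to the LUMO of partner A at B3LYP-D3(BJ)/def2-SVP, 6.6 eV, are about the same. Energies are the next thing a chemist wants to see, and unless something else is named, an energy here is an electronic energy at PBE0-D3(BJ)/def2-SVP on geometries from B3LYP-D3(BJ)/def2-SVP in the gas phase and a barrier is counted from the separated molecules. The balance of the whole step is a reaction energy that comes to -26.3 kcal/mol between the separate, relaxed molecules of the two sides, in electronic energy at PBE0-D3(BJ)/def2-SVP//B3LYP-D3(BJ)/def2-SVP in the gas phase. The climb to the top of the path is a barrier that comes to 17.8 kcal/mol above the separated molecules, in electronic energy at PBE0-D3(BJ)/def2-SVP//B3LYP-D3(BJ)/def2-SVP in the gas phase. The blind forecast of 17.0 kcal/mol for the barrier in electronic energy above the separated molecules at PBE0-D3(BJ)/def2-SVP//B3LYP-D3(BJ)/def2-SVP in the gas phase came out 0.8 kcal/mol too low, which counts as a hit.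

The new bond to nitrogen is the next thing to look at. The drawn product has N3-O9 measuring 1.28 Å at the product end of the path, and the optimised structure has N3-O9 measuring 1.79 Å at the transition state. The forecast of 1.98 Å for N3-O9 came out 0.19 Å too long.

The hydrogen's new partner comes up then, on the carbonyl side of the acid. The drawn product has H9-O2 measuring 1.01 Å at the product end of the path, and the optimised structure has H9-O2 measuring 1.56 Å at the transition state. The forecast of 1.60 Å for H9-O2 came out 0.04 Å too long, which counts as a hit.

The two bonds that break belong to partner B. It enters with O9-H9 measuring 1.00 Å at the reactant end of the path and O9-O7 measuring 1.43 Å. The same two bonds come to O9-H9 measuring 1.02 Å at the transition state and O9-O7 measuring 1.90 Å.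

Lengths alone leave open how far each bond has travelled, and for that question by bond order is meant the Wiberg bond order in the IAO basis, by charge the IAO charge, at B3LYP-D3(BJ)/def2-SVP. The two new bonds show N3-O9 with a bond order of 0.51 at the transition state and H9-O2 with a bond order of 0.19. The two old ones show O9-H9 with a bond order of 0.67 and O9-O7 with a bond order of 0.44. The carbonyl carbon's two bonds to oxygen show O7-C8 with a bond order of 1.39 and C8-O2 with a bond order of 1.52.

Charges on the atoms give a second view. Partner A brings N3 with a charge of -0.23 e at the reactant end of the path, and then comes N3 with a charge of -0.02 e at the transition state. Partner B brings O7 with a charge of -0.18 e at the reactant end of the path, and then comes O7 with a charge of -0.40 e at the transition state.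

Put as progress along each bond, N3-O9 has covered 39% of the way to its product bond order, and H9-O2 has covered 26% of the way to its product bond order. On the breaking side, O9-H9 has covered 6% of the way to its product bond order, and O9-O7 has covered 55% of the way to its product bond order. The four forming and breaking bonds have made 32% of their change in bond order on average. The blind forecast that the transition state would be central does not hold: the transition state is early.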